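Start from the drawing, which pairs a sulfonyl ketone with an iridium hydride complex: `O=S(=O)(c1ccc(Cl)c(Cl)c1)[C@H]1CCCCC[C:3]1=[O:1].[IrH+:6]<-1<-2<-3<-45(<-[c-]6(C)[c]1([c]4([c]2([c]36C)C)C)C)<-[NH2:7]CC[N:4]5S(C)(=O)=O>>O=S(=O)(c1ccc(Cl)c(Cl)c1)[C@H]1CCCCC[C@H:3]1[OH:1].[Ir+:6]1<-2<-3<-4<-5([NH:7]CC[N:4]1S(=O)(=O)C)<-[c]1(C)[c-]5(C)[c]4([c]3([c]12C)C)C`. At one end stands the dichlorinated aryl ring, whose sulfonyl group is bonded to a seven-membered ring ketone, at the carbon next to C3, which carries O1. In the second molecule, N7 bears H7, a two-carbon chain joins N7 to N4, and both nitrogens are bonded to Ir6, which also bears H6. OrbMol v2 (a neural network potential) provided both energies and geometries. An arrow marks a ligand atom that lends electrons to the metal, and arrows from neighbouring carbons stand together for one side-on hold. At the start Ir6 bears pentamethylcyclopentadienyl and a mesylated ethylenediamine. The charges drawn on the metal and on its ring cancel, and the complex is neutral. At the start and at the end the two molecules lie together as a single complex. What happens here is a transfer of two hydrogens, one from iridium and one from nitrogen, to a carbonyl group. By the drawing, C3-H6 and O1-H7 form while Ir6-H6 and N7-H7 break.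

The forecaster saw the drawing, the kind of step, the method and a note on the starting form, and no number. The forecaster took the ring ketone as a good hydride acceptor, with the sulfonyl group and its dichlorinated aryl ring pulling density from C3 and lowering the carbonyl acceptor orbital. The seven-membered ring was also thought to welcome tetrahedral carbon at C3, as crowding across the ring eased (a mistake, since in a ring of this size that change tends to add crowding and torsional strain), although the bulky sulfonyl group might hinder the metal fragment a little. On the metal, the electron-rich ring was judged to make H6 fairly hydridic, and the mesyl group on N4 to make H7 more acidic. A hydrogen bond from H7 to O1 was assumed to exist already in the starting form, which suggested a pre-organised complex and a moderate barrier. The transfer was pictured as concerted but uneven, with H6 running well ahead of H7 through a fairly early to central saddle point. The amido product was credited with donation from N7 into the metal and probably a hydrogen bond from the new hydroxyl group to N7, yet losing the strong metal-hydride bond was thought to offset much of the gain, leaving the step slightly downhill.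

OrbMol v2 aims to copy ωB97M-V/def2-TZVPD; a small network trained at that level on similar steps corrected its electronic energies. Zero-point energy is missing from the electronic energies, and a hydrogen moves in this step. Barriers are counted from the starting form, as gas-phase electronic energy. The computation shows an activation barrier of 21.4 kcal/mol. The barrier is counted from one conformer and arrangement of the partners, and a lower one is not ruled out. For the barrier the guess stood at 9.0 kcal/mol, 12.4 kcal/mol too low. The second minimum sits 4.7 kcal/mol above the first; the guess for the end minus the start, -3.0 kcal/mol, lay 7.7 kcal/mol too low.

How far has each hydrogen travelled at the saddle point? At the transition state the hydride lies nearer to carbon than to the metal but still bridges both, and the proton is on the move. Ir6-H6 goes from 1.60 Å at the start to 1.96 Å in the transition state; the forecast of 1.72 Å for Ir6-H6 at the saddle point came out 0.24 Å too short. C3-H6 passes from 1.24 Å at the saddle point to 1.09 Å at the end; the guess for C3-H6 at the saddle point, 1.60 Å, came out 0.36 Å too long. N7-H7 passes from 1.02 Å at the start to 1.12 Å in the transition state. At the transition state the angle Ir6-H6-C3 comes to 150°, and the angle N7-H7-O1 measures 164° in the transition structure. O1-C3 is 1.21 Å at the start, 1.31 Å in the transition state and 1.41 Å at the end. At the start Ir6-N7 is 2.14 Å, at the transition state 2.09 Å, at the end 1.99 Å. Ir6-N4 stands at 2.09 Å at the saddle point, against 2.13 Å at the start and 2.01 Å at the end. No length is given for O1-H7 in the transition structure, where the method is less sure. At the end O1-H7 is 0.98 Å.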